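Here is the step. `C(=N\c1nccs1)/c1cc[c:4]([Br:3])cc1.[Cu:1]<-1([N:2]2C(CCC2)=O)<-[n]2ccccc2-c2[n]1cccc2>>[Cu:1]<-1([c:4]2ccc(/C=N/c3sccn3)cc2)(<-[n]2c(cccc2)-c2[n]1cccc2)([Br:3])[N:2]1CCCC1=O`. Begin at the thiazole, the five-membered ring of sulfur, nitrogen and carbon, whose carbon between sulfur and nitrogen carries the imine nitrogen. Walk across the imine to the benzene ring, and at the para carbon C4 you reach Br3. The metal comes next, with the lactam as a five-membered ring whose nitrogen N2 is bonded to Cu1 and to the carbonyl carbon. In the starting complex Cu1 bears bipyridine and a deprotonated pyrrolidinone. The two drawn molecules lie together as one complex at the start. The neural network potential OrbMol v2 produced both geometries and energies. The aryl halide is not yet bound to Cu1 at the start, and its approach is part of the climb. The step is the cleavage of an aryl-halogen bond at a neutral copper complex, an oxidative addition. As drawn, Cu1-C4 and Cu1-Br3 form, and C4-Br3 breaks. This is one step of the cycle, from a complex taken as formed. The complex was taken as a singlet throughout.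

The forecaster had the drawing, the kind of step, the method and a note on the starting form, and no number. The forecaster read Cu1 as a closed-shell centre whose amidate nitrogen N2, a good sigma and pi donor, pushed up the filled metal orbitals and made it a fair nucleophile for copper. Still, it judged that the tightly bound d shell resisted the trivalent state, and it expected a substantial barrier. It reasoned that the imine and its electron-poor thiazole helped a little by pulling down the carbon-bromine antibonding orbital, while bending the chelate and amidate apart and losing dispersion contact between the partners both added cost. The forecaster pictured the product as a crowded trivalent copper centre, uphill overall, with the new bonds to C4 and Br3 paying back much of the price. It expected a late saddle for an uphill step, with Cu1-C4 almost formed and C4-Br3 stretched well past its normal length.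

Now the calculation. OrbMol v2 imitates ωB97M-V/def2-TZVPD, and a small network trained at this level on like steps corrected its electronic energies. Zero-point energy is left out of the electronic energies. The zero is the starting minimum, in gas-phase electronic energy. The step costs a 31.2 kcal/mol barrier. Just one starting arrangement and conformer of the partners was followed. For the barrier the guess stood at 28.0 kcal/mol, 3.2 kcal/mol too low. The second minimum sits 22.2 kcal/mol above the first. The guess for end minus start, 10.0 kcal/mol, proved 12.2 kcal/mol too low. The profile also carries a return barrier of 9.0 kcal/mol.

Then the geometry. C4-Br3 is 1.90 Å in the first minimum, 2.23 Å in the transition structure and 3.17 Å in the second minimum. The guess for C4-Br3 at the transition state, 2.20 Å, ended up 0.03 Å too short. Cu1-C4 moves from 2.02 Å at the saddle point to 1.89 Å in the second minimum. On Cu1-C4 at the saddle point the forecaster named 1.99 Å, which is 0.03 Å too short. Cu1-Br3 moves from 2.37 Å in the transition state to 2.36 Å in the second minimum. Cu1-N2 is 1.95 Å in the transition structure and 1.89 Å in the second minimum. At the saddle point the angle C4-Cu1-Br3 is 61°, in the second minimum 95°. At the saddle point the angle N2-Cu1-C4 is 98°, in the second minimum 80°.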